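Which bonds have to be made and broken in `C1CC1[N+:9](=[CH2:8])[O-:4].N#C[C:1]#[C:7]C#N>>N#C[C:1]1=[C:7](C#N)[O:4][N:9](C2CC2)[CH2:8]1`, and what barrier does this step have?

Two bonds have to be made, C8-C1 and O4-C7, while C8-N9 drops to a single bond and C1-C7 drops to a double bond. As drawn, from left to right, this step is a 1,3-dipolar cycloaddition of a nitrone to an alkyne.

Let us take the partners one at a time. The nitrone is `[CH2:8]=[N+:9]([O-:4])C1CC1`. Its carbon end, C8, is a methylene end: it bears two hydrogens and a double bond to N9. N9 carries the formal positive charge and has three neighbours: C8, O4 and one carbon of a cyclopropyl ring, a ring of three carbons that stands outside the reacting atoms. O4 carries the formal negative charge and is bonded to N9 alone. The alkyne is `N#C[C:1]#[C:7]C#N`. Its triple bond joins C1 and C7, and each of these two carbons bears one cyano group, so the two ends of the alkyne are alike as drawn.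

Now join them up. C8 attaches to C1 and O4 attaches to C7, which brings the two ends of the three-atom unit of the nitrone onto the two ends of the triple bond. At the saddle point the reacting atoms form a ring of five atoms: C8, N9, O4, C7 and C1. No bond is drawn as breaking anywhere in this step, and N9-O4 is a single bond on both sides as drawn. The product, `N#C[C:1]1=[C:7](C#N)[O:4][N:9](C2CC2)[CH2:8]1`, holds a new ring of five atoms closed by C8-C1 and O4-C7, with the double bond C1-C7 inside it; both formal charges are gone, a cyano group stands on each of C1 and C7, and the cyclopropyl ring stays on N9.

Gas phase, electronic energies, barriers from the complex of the two partners; the geometries come from B3LYP-D3(BJ)/def2-SVP. The two molecules first bind to a complex that lies 8.1 kcal/mol below them at B3LYP-D3(BJ)/def2-SVP; from the separated molecules the saddle point stands at 1.7 kcal/mol: the barriers here count from the complex, where the climb starts. The depth of the complex is no sharp number here: in a double-zeta basis close partners borrow each other's basis functions, and that lowers both the complex and the transition state by a few kcal/mol against the separated molecules. Between B3LYP-D3(BJ)/def2-SVP and ωB97M-V/def2-TZVP this step's barrier moves by +1.1 kcal/mol: from 9.8 kcal/mol to 10.9 kcal/mol. Its class, 230 steps computed alike, has a median of +2.4 kcal/mol for that change, with eight of ten from +0.8 kcal/mol to +3.4 kcal/mol: this step lies inside that span. For a next step of this class computed alike: add the class's median to the barrier at B3LYP-D3(BJ)/def2-SVP and allow for 1.6 kcal/mol: in eight of ten or more of these steps the sum lay that near the barrier at ωB97M-V/def2-TZVP. On this step itself 9.8 kcal/mol with the median added gives 12.2 kcal/mol, 1.3 kcal/mol from the 10.9 kcal/mol at ωB97M-V/def2-TZVP: within that allowance; with nothing added the two barriers lie 1.1 kcal/mol apart; this step is itself among the 230 steps counted.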